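On the left of the drawn reaction stand the substrate, the cyclopentadiene and the diaryl thiourea: `C(/[CH:5]=[CH:3]/C=C/C)(OCCC(C)C)=O.[CH:1]1=[CH:6]C[CH:7]=[CH:4]1.c1c(C(F)(F)F)cc(cc1NC(Nc1cc(cc(c1)C(F)(F)F)C(F)(F)F)=S)C(F)(F)F>>C(OC([C@H:5]1[C@H:3](/C=C/C)[C@H:7]2[CH:4]=[CH:1][C@@H:6]1C2)=O)CC(C)C.c1(cc(C(F)(F)F)cc(c1)C(F)(F)F)NC(Nc1cc(cc(C(F)(F)F)c1)C(F)(F)F)=S`. In the substrate, C3 and C5 are joined by a double bond; C5 carries the ester group and C3 carries the propenyl group. In the cyclopentadiene, C7-C4 and C1-C6 are double bonds, C4-C1 joins them, and a methylene group bridges C6 and C7. Two bonds form, C3-C7 and C5-C6. C3-C5 becomes a single bond, as do C7-C4 and C1-C6, and C4-C1 rises to a double bond. The diaryl thiourea stands unchanged on both sides. As drawn, the step is a Diels-Alder reaction of an unsaturated carbonyl compound with a thiourea beside it.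

The forecaster had the structures, the changing bonds, the method and what was asked, but no number. The forecaster pictured the diaryl thiourea binding the ester carbonyl oxygen and polarising C3-C5. The forecaster reasoned that the ester group would make C3 the more electrophilic end, so C3-C7 should be the shorter forming bond. The forecaster expected a single transition state with two unequal forming bonds. The forecaster argued that binding by the diaryl thiourea would increase this imbalance. It reasoned that the ester group should then carry more negative charge. The forecaster thought that the propenyl group on C3 would moderate the imbalance. For the barrier, the forecaster judged the cyclopentadiene a highly reactive diene and the substrate only a moderate dienophile. The forecaster thought that conjugation with the propenyl group would be partly lost on reaction and would raise the barrier. The forecaster expected activation by the diaryl thiourea to reduce it. It reasoned that the partners would stabilise each other before reaction, and it expected little help from that association.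

Both geometries and energies are those of OrbMol v2, a neural network potential. The potential was trained to match ωB97M-V/def2-TZVPD. A small network trained on similar steps at the potential's target DFT level corrected geometries and energies alike. Barriers are counted from the minimum on the reactant side, as gas-phase electronic energy; in that minimum the molecules form a single complex. The climb to the saddle point comes out as a barrier of 19.0 kcal/mol. The blind guess of 16.0 kcal/mol for the barrier came out 3.0 kcal/mol too low. The step as a whole comes with a reaction energy of -20.5 kcal/mol from start to end of the path, the products staying together as one complex. In the product, the new bonds appear as C3-C7 at 1.57 Å at the path's end and C5-C6 at 1.56 Å at the product end. Only one starting arrangement and conformer of the partners was followed.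

Now the saddle point itself. GFN2-xTB yielded the Wiberg bond orders. The forming bonds there show C3-C7 with a bond order of 0.36 in the transition structure and C5-C6 with a bond order of 0.28. The substrate's reacting double bond appears as C3-C5 with a bond order of 1.38. Among the carbons of the cyclopentadiene, the same structure holds C7-C4 with a bond order of 1.43, C4-C1 with a bond order of 1.41 and C1-C6 with a bond order of 1.47. The optimised saddle point places C3-C7 at 2.13 Å in the transition state. The guess of 2.14 Å for C3-C7 ended up 0.01 Å too long. Its other forming bond stands as C5-C6 at 2.25 Å at the saddle point. The guess of 2.42 Å for C5-C6 lay 0.17 Å too long. Not drawn is a hydrogen bond at all three points, from a hydrogen on nitrogen of the diaryl thiourea to a carbonyl oxygen. Not drawn is a hydrogen bond at all three points, from another hydrogen on nitrogen of the diaryl thiourea to a carbonyl oxygen. The carbonyl group on the alkene lies under the diene (endo), and the other approach is not told here.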